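When this phenyl-substituted cyclopentadiene meets fluoroacetaldehyde, how high is the barrier to each possible adduct, and how do the transition states differ?

Let us begin with what the drawings show. In `c1ccc([C:7]2=[CH:4][CH:5]=[CH:2]C2)cc1` the phenyl ring sits on C7, and C7 is double-bonded to C4. C4 is joined to C5, and C5 is double-bonded to C2, which carries a hydrogen. A methylene group links C2 back to C7 and closes a five-membered ring, so C7 and C2 are the two ends of a diene. One end bears the phenyl ring and the other bears a hydrogen. The partner is `FC[CH:3]=[O:6]`, in which C3 carries a hydrogen and the fluoromethyl group and is double-bonded to O6. Its two ends differ as well: a substituted carbon on one side, a bare oxygen on the other.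

Two ends can meet two ends in two ways. In the ortho pairing C7-C3 and C2-O6 form, drawn here for the exo case: `c1ccc([C:7]2=[CH:4][CH:5]=[CH:2]C2)cc1.FC[CH:3]=[O:6]>>FC[C@@H:3]1[C@:7]2(c3ccccc3)C[C@@H:2]([CH:5]=[CH:4]2)[O:6]1`. In the meta pairing C2-C3 and C7-O6 form, again drawn for the exo case: `c1ccc([C:7]2=[CH:4][CH:5]=[CH:2]C2)cc1.FC[CH:3]=[O:6]>>FC[C@H:3]1[C@H:2]2C[C@:7](c3ccccc3)([CH:4]=[CH:5]2)[O:6]1`. In both pairings two bonds form and C3-O6 drops to a single bond. C4-C5 rises to a double bond, while C7-C4 and C5-C2 drop to single bonds. The reacting atoms form a ring of six atoms at the transition state. Each pairing comes in an exo and an endo form with the same bonds, which gives four paths: exo ortho, endo ortho, exo meta and endo meta.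

From these structures alone, what would one expect? The forecaster reasoned that the phenyl group on C7 would push frontier-orbital density toward the other end of the diene, C2. It reasoned that the carbonyl carbon C3 would be the electrophilic end. Matching these two should form C2-C3 and send the oxygen to the phenyl-bearing C7. The ortho paths would instead force C3 and its fluoromethyl group onto C7 beside the phenyl ring. The forecaster expected that both meta paths would have barriers below both ortho paths. Within each pairing the endo arrangement should bring the fluoromethyl group close to the pi system for some attraction. The forecaster expected that endo would come below exo in both pairings.

The setting, unless another is named: electronic energy, ωB97M-V/def2-TZVP//B3LYP-D3(BJ)/def2-SVP, the gas phase, with a barrier measured from the separated molecules. On the four barriers, the blind forecast that the barriers would rise in the order the endo meta path, the exo meta path, the endo ortho path and the exo ortho path holds: in rising order of the barrier in electronic energy above the separated molecules at ωB97M-V/def2-TZVP//B3LYP-D3(BJ)/def2-SVP in the gas phase: the endo meta path, 14.7 kcal/mol; the exo meta path, 16.0 kcal/mol; the endo ortho path, 17.7 kcal/mol; the exo ortho path, 19.7 kcal/mol.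

Within the meta pairing, the barrier in electronic energy above the separated molecules at ωB97M-V/def2-TZVP//B3LYP-D3(BJ)/def2-SVP in the gas phase of the exo meta path lies 1.3 kcal/mol above that of the endo meta path. The endo meta path is favoured over the exo meta path, of the paths computed. With the endo meta path as reference, the barrier in electronic energy above the separated molecules at ωB97M-V/def2-TZVP//B3LYP-D3(BJ)/def2-SVP in the gas phase of the endo meta path lies 3.0 kcal/mol below that of the endo ortho path. Against the same reference, the barrier in electronic energy above the separated molecules at ωB97M-V/def2-TZVP//B3LYP-D3(BJ)/def2-SVP in the gas phase of the endo meta path lies 5.0 kcal/mol below that of the exo ortho path.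

What do the transition states look like? For the bonds, bond orders are Wiberg bond orders in the IAO basis, at B3LYP-D3(BJ)/def2-SVP. The transition state is central in all four paths.

Start with the two ortho paths, where C7-C3 and C2-O6 are the forming bonds. C7-C3 stands at 52% of its change in bond order at the transition state of the exo ortho path, and C2-O6 stands at 44% of its change in bond order. C7-C3 stands at 51% of its change in bond order at the transition state of the endo ortho path, and C2-O6 stands at 45% of its change in bond order. The two forming bonds have made 48% of their change in bond order on average at the transition state of the exo ortho path, and the two forming bonds have made 48% of their change in bond order on average at the transition state of the endo ortho path.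

On the meta paths the forming bonds are C2-C3 and C7-O6. C2-C3 stands at 57% of its change in bond order at the transition state of the exo meta path, and C7-O6 stands at 28% of its change in bond order. At the transition state of the exo meta path, C7-O6 is less advanced than C2-C3. C2-C3 stands at 57% of its change in bond order at the transition state of the endo meta path, and C7-O6 stands at 29% of its change in bond order. C2-C3 is further along than C7-O6 at the transition state of the endo meta path. The two forming bonds have made 43% of their change in bond order on average at the transition state of the exo meta path, and the two forming bonds have made 43% of their change in bond order on average at the transition state of the endo meta path. Synchronicity puts all four paths side by side: in rising order of the synchronicity at the transition state: the exo meta path, 0.65, and the endo meta path, 0.68, about the same; the exo ortho path, 0.92, and the endo ortho path, 0.94, about the same.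

Now the products. The exo ortho path comes to a reaction energy of -12.4 kcal/mol in electronic energy between the separate, relaxed molecules of the two sides at ωB97M-V/def2-TZVP//B3LYP-D3(BJ)/def2-SVP in the gas phase on the exo ortho path. The endo ortho path comes to a reaction energy of -11.4 kcal/mol in electronic energy between the separate, relaxed molecules of the two sides at ωB97M-V/def2-TZVP//B3LYP-D3(BJ)/def2-SVP in the gas phase on the endo ortho path. The exo meta path comes to a reaction energy of -14.1 kcal/mol in electronic energy between the separate, relaxed molecules of the two sides at ωB97M-V/def2-TZVP//B3LYP-D3(BJ)/def2-SVP in the gas phase on the exo meta path. The endo meta path comes to a reaction energy of -14.3 kcal/mol in electronic energy between the separate, relaxed molecules of the two sides at ωB97M-V/def2-TZVP//B3LYP-D3(BJ)/def2-SVP in the gas phase on the endo meta path.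

Does the reaction energy go along with the barrier here?

Among the four paths, in every pair that differs in both, the lower barrier in electronic energy above the separated molecules at ωB97M-V/def2-TZVP//B3LYP-D3(BJ)/def2-SVP in the gas phase goes with the lower reaction energy between the separate, relaxed molecules of the two sides; in two further pairs the barrier differs though the reaction energy does not.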